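Start with the groups sitting at the reacting atoms in `CC(C)O[C:5](=[O:1])[CH:8]=[C:10]=[O:3].c1csc([CH:7]=[O:4])c1>>CC(C)O[C:5]1=[CH:8][C:10](=[O:3])[O:4][C@@H:7](c2cccs2)[O:1]1`: an isopropoxy group on C5, one hydrogen on C8, and a thiophene ring plus one hydrogen on C7. The step drawn here, read from left to right, is a [4+2] cycloaddition of an alpha-oxoketene with a carbonyl compound to a 1,3-dioxin-4-one. The alpha-oxoketene is `CC(C)O[C:5](=[O:1])[CH:8]=[C:10]=[O:3]`. Its C5 is the ester carbon, double-bonded to O1 and single-bonded to the isopropoxy oxygen and to C8. C8 is double-bonded to C10, and C10 is double-bonded to O3, which makes up the ketene unit. The carbonyl compound is `[O:4]=[CH:7]c1cccs1`, an aldehyde on a thiophene ring: C7 is double-bonded to O4 and attached directly to the ring carbon next to the sulfur. The atoms in play are the chain O1, C5, C8, C10 and the pair C7, O4. Two bonds form between the molecules: O1-C7 joins the ester's carbonyl oxygen to the aldehyde carbon, and C10-O4 joins the ketene carbon to the aldehyde oxygen. Inside the chain, C5-C8 rises to a double bond, O1-C5 drops to a single bond and C8-C10 drops to a single bond. In the aldehyde, C7-O4 drops to a single bond. No bond breaks as drawn, and both molecules end up whole in one product. New in `CC(C)O[C:5]1=[CH:8][C:10](=[O:3])[O:4][C@@H:7](c2cccs2)[O:1]1` is a six-membered ring of O1, C5, C8, C10, O4 and C7. C5 now bears the isopropoxy group and shares a ring carbon-carbon double bond with C8, C10 is a ring carbonyl carbon holding O3, and C7 bears two ring oxygens, its hydrogen and the thiophene ring, drawn as a stereocentre. Counted from the separated molecules; in this class two molecules meet at the saddle point; all at B3LYP-D3(BJ)/def2-SVP in the gas phase, the geometries and harmonic frequencies too. Added here is the change in zero-point energy, the energy that a molecule's vibrations keep even at absolute zero. In electronic energy 2.3 kcal/mol, with zero-point energy 4.0 kcal/mol: this reaction's correction comes to +1.7 kcal/mol. Four in five of 66 counted reactions of the class show a correction from +1.4 kcal/mol to +2.2 kcal/mol, median +1.8 kcal/mol. Adding 1.8 kcal/mol to the electronic barrier of each of these reactions gave the one with zero-point energy to within 0.4 kcal/mol in at least four cases in five: the margin to keep. Here: 2.3 kcal/mol plus 1.8 kcal/mol makes 4.1 kcal/mol, against 4.0 kcal/mol computed: 0.1 kcal/mol apart, inside the margin.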